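`F/[C:7]([CH:8]=[CH2:5])=[CH:3]/[CH:2]=[CH:10]\[CH3:11]>>F[C:7](=[CH:8]/[CH3:5])/[CH:3]=[CH:2]\[CH:10]=[CH2:11]`

`CC/[C:7]([CH:8]=[CH2:5])=[CH:3]/[CH:2]=[CH:10]\[CH3:11]>>CC[C:7](=[CH:8]/[CH3:5])/[CH:3]=[CH:2]\[CH:10]=[CH2:11]`

Taken from left to right as drawn, the one reaction is a [1,7]-sigmatropic hydrogen shift and so is the other.

Same skeleton in the fluoro member and the ethyl member: an open chain of seven carbons, running C5, C8, C7, C3, C2, C10, C11. On the left-hand side of each reaction, C5 is a methylene end and C11 is a methyl end carrying H11. On the right-hand side the ends have swapped roles: C5 is the methyl end carrying the former H11, and C11 is the methylene end. Bond changes, identical for both members: H11-C5 forms and H11-C11 breaks. C8-C5, C3-C7 and C10-C2 drop to single bonds. C7-C8, C2-C3 and C11-C10 rise to double bonds. The one changed group: a fluorine atom on C7 in the fluoro member, an ethyl group on C7 in the ethyl member. On both sides it stands directly on C7, an atom whose bonds change. C8 lies between C7 and C5. C3, C2 and C10 lie between C7 and C11.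

The reaction energies compared are electronic ones, from the single level B3LYP-D3(BJ)/def2-SVP; the structures of reactants and products were optimised once, in the gas phase, and both media use them; for both members the reaction energy is taken between the reactant and the product, each at its lowest located minimum, right-hand side less left-hand side; which member has the lower, that is the more negative, reaction energy is said only for differences above 1.0 kcal/mol.

For the reaction energy in the gas phase the calculation returns 0.9 kcal/mol for the fluoro member and 2.6 kcal/mol for the ethyl member; the fluoro member's reaction energy is the lower of the two, by 1.7 kcal/mol.

In a conductor-like polarizable continuum model of toluene the reaction energy of the fluoro member is 1.0 kcal/mol and that of the ethyl member 2.9 kcal/mol; the fluoro member's reaction energy is the lower of the two, by 1.9 kcal/mol.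

The ethyl member's reaction energy less the fluoro member's equals the energy of an exchange on paper, in which the ethyl member's reaction runs forwards and the fluoro member's backwards.

The shifts from the gas phase to the conductor-like model of toluene are +0.1 kcal/mol (the fluoro member) and +0.3 kcal/mol (the ethyl member); with its sign, the difference is +1.7 kcal/mol before and +1.9 kcal/mol after the change, 0.2 kcal/mol apart.

For this class the count runs over 140 pairs, which draw on 63 reactions: a pair's difference changes by a median of 0.1 kcal/mol, against 0.1 kcal/mol for a reaction energy alone, both as sizes; in eight pairs out of ten the change is 0.3 kcal/mol or less; a lower member is named in the gas phase in 90 pairs; in the conductor-like model of toluene that member stays lower in 88, gives way in none, and the call is too close in 2; this pair was itself counted.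

If a further pair from the class is to be judged, no correction is applied: the difference in the gas phase is taken over in the conductor-like model of toluene, and eight times out of ten that misses by 0.3 kcal/mol or less; in 88 of the 90 ranked pairs the lower member stays the same; in this class one reaction energy alone shifts no more than a difference changes: 0.1 kcal/mol against 0.1 kcal/mol in the median; the accuracy of the continuum model is not what these counts test.

For this pair the rule is off by 0.2 kcal/mol, a miss within the 0.3 kcal/mol that covers eight pairs in ten; and the fluoro member keeps the lower reaction energy from the gas phase to the conductor-like model of toluene.

How often such an estimate holds was counted on some computed cases of the class; for further cases it may hold less often.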